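How high is the barrier of this step, and from which starting point, by which method and in which medium is it counted? As drawn, `F/[CH:4]=[CH:3]/[CH:2]=[CH2:8].Clc1ccccc1[CH:1]=[O:9]>>F[C@@H:4]1[CH:3]=[CH:2][CH2:8][O:9][C@@H:1]1c1ccccc1Cl` puts fluorine on C4, leaves C8 a methylene end, and places an ortho-chlorophenyl ring on C1, the aldehyde carbon, which carries O9. C3 and C2 link C4 to C8.

As drawn, from left to right, this step is a hetero-Diels-Alder reaction of a diene with a heterodienophile.

Two bonds form, C4-C1 and C8-O9, so a ring of six atoms closes: C1, C4, C3, C2, C8 and O9. C3-C2 rises to a double bond, while C4-C3, C2-C8 and C1-O9 each drop to a single bond. The transition state on this path is endo.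

The forecaster reasoned that the carbonyl group would be a poor partner, because its pi bond would be strong and the aldehyde would not be strongly electron-poor. It expected the ortho chlorine to help only slightly by induction. Fluorine on C4 was expected to contribute little activation, and the s-cis form of the diene should cost some energy. From these points the forecaster judged the height of the barrier. The forecaster reasoned that trading two pi bonds for two sigma bonds would be favourable, but losing a carbon-oxygen double bond would make the gain smaller than in an all-carbon case. The forecaster concluded that the step should be moderately downhill.

A number needs a convention first: unless something else is named, an energy here is an electronic energy at ωB97M-V/def2-TZVP on geometries from B3LYP-D3(BJ)/def2-SVP in the gas phase and a barrier is counted from the separated molecules. For the endo saddle point the calculation finds a barrier that comes to 25.7 kcal/mol above the separated molecules, in electronic energy at ωB97M-V/def2-TZVP//B3LYP-D3(BJ)/def2-SVP in the gas phase. On the height of this climb, the blind forecast of 25.0 kcal/mol for the barrier in electronic energy above the separated molecules at ωB97M-V/def2-TZVP//B3LYP-D3(BJ)/def2-SVP in the gas phase came out 0.7 kcal/mol too low, which counts as a hit. A second starting point gives a barrier that comes to 28.3 kcal/mol above the complex of the two partners, in electronic energy at ωB97M-V/def2-TZVP//B3LYP-D3(BJ)/def2-SVP in the gas phase.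

How far apart do the two zeros lie on the method of the geometries? Counted from the complex of the two partners the barrier in electronic energy at B3LYP-D3(BJ)/def2-SVP in the gas phase is 4.2 kcal/mol higher than counted from the separated molecules. The depth of the complex is no sharp number here: in a double-zeta basis close partners borrow each other's basis functions, and that lowers both the complex and the transition state by a few kcal/mol against the separated molecules.

Now the geometries stay and the method changes. On the geometries optimised at B3LYP-D3(BJ)/def2-SVP, the saddle point's and those of the minima on both sides, the barrier in electronic energy above the separated molecules in the gas phase comes to 19.9 kcal/mol at B3LYP-D3(BJ)/def2-SVP, 29.2 kcal/mol at B3LYP/6-31G(d), 21.6 kcal/mol at M06-2X/6-31G(d), 24.0 kcal/mol at ωB97X-D/def2-SVP and 25.7 kcal/mol at ωB97M-V/def2-TZVP. Three shifts belong beside this list. To begin with, with B3LYP-D3(BJ)/def2-SVP as the reference, B3LYP/6-31G(d)//B3LYP-D3(BJ)/def2-SVP gives a barrier, counted from the separated molecules, that is 9.3 kcal/mol higher, in electronic energy in the gas phase. Next, with B3LYP-D3(BJ)/def2-SVP as the reference, M06-2X/6-31G(d)//B3LYP-D3(BJ)/def2-SVP gives a barrier, counted from the separated molecules, that is 1.7 kcal/mol higher, in electronic energy in the gas phase. Finally, with B3LYP-D3(BJ)/def2-SVP as the reference, ωB97X-D/def2-SVP//B3LYP-D3(BJ)/def2-SVP gives a barrier, counted from the separated molecules, that is 4.1 kcal/mol higher, in electronic energy in the gas phase.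

Continuum models of two solvents come last. For the first solvent, the barrier, counted from the separated molecules, moves by 0.6 kcal/mol on the way from the gas phase into a conductor-like polarizable continuum model of acetonitrile, at B3LYP-D3(BJ)/def2-SVP, in electronic energy: the two values count as about the same; the barrier, counted from the separated molecules, moves by 0.1 kcal/mol on the way from the gas phase into the SMD (solvation model based on density) continuum model of acetonitrile, at B3LYP-D3(BJ)/def2-SVP, in electronic energy: the two values count as about the same. For the second solvent, the barrier, counted from the separated molecules, moves by 0.4 kcal/mol on the way from the gas phase into a conductor-like polarizable continuum model of toluene, at B3LYP-D3(BJ)/def2-SVP, in electronic energy: the two values count as about the same; the barrier, counted from the separated molecules, moves by 0.4 kcal/mol on the way from the gas phase into the SMD (solvation model based on density) continuum model of toluene, at B3LYP-D3(BJ)/def2-SVP, in electronic energy: the two values count as about the same.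

What remains is where the step leads. The path shows a -17.2 kcal/mol reaction energy between the minima at the two ends of the path, in electronic energy at ωB97M-V/def2-TZVP//B3LYP-D3(BJ)/def2-SVP in the gas phase. The geometries' own method gives a -13.5 kcal/mol reaction energy between the minima at the two ends of the path, in electronic energy at B3LYP-D3(BJ)/def2-SVP in the gas phase. The separate molecules give a -26.3 kcal/mol reaction energy between the separate, relaxed molecules of the two sides, in electronic energy at ωB97M-V/def2-TZVP//B3LYP-D3(BJ)/def2-SVP in the gas phase. The blind forecast of -15.0 kcal/mol for the reaction energy in electronic energy between the separate, relaxed molecules of the two sides at ωB97M-V/def2-TZVP//B3LYP-D3(BJ)/def2-SVP in the gas phase came out 11.3 kcal/mol too high.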